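A: The forecaster could see the drawn structures, the bonds that change, the level and the medium. It saw no number of the calculation. The starting molecule is `CC(=O)N(O)C(=O)O`, and with labels the step is `C[C:9](=O)[N:6](O)[C:5](=O)[OH:7]>>C[C:9](=O)[OH:7].O=[C:5]=[N:6]O`.

B: Read it off for me.

A: N6 carries three groups: the acetyl carbon C9, a hydroxyl group, and the carboxyl carbon C5. O7 is the hydroxyl oxygen on C5. In the step C9-O7 forms, N6-C9 breaks and C5-O7 breaks. The products are `C[C:9](=O)[OH:7]` and `O=[C:5]=[N:6]O`. The atoms O7, C9, N6 and C5 make a ring of four atoms at the transition state.

B: How did the forecaster get from there to a barrier?

A: The forecaster reasoned that a rearrangement through a ring of four atoms should be costly. It reasoned that O7 would have to reach C9 at an awkward angle while N6-C9 was still largely intact. The forecaster thought that some features would soften the cost. The hydroxyl group on N6 was expected to make N6-C9 easier to break. The fragment around C5 was expected to leave readily, since the forecaster pictured it gaining cumulated double bonds as C5-O7 stretched. The forecaster also argued that no proton relay would be available in the ring, so that the barrier should stay high.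

B: And the geometry?

A: The forecaster expected fairly even bond changes and a central transition state. It thought that C5-O7 would be well stretched but still present. N6-C9 was expected to stretch somewhat less, because the forecaster held that this bond would hang on until the new carbon-oxygen bond was substantially made.

B: Then the geometry of the saddle point. Where do the three bonds stand?

A: The calculation gives 1.64 Å for C9-O7 and 2.05 Å for N6-C9 and 1.67 Å for C5-O7 at the transition state. For reference, the two bonds that break start from an N6-C9 distance of 1.41 Å at the reactant end of the path and a C5-O7 distance of 1.33 Å.

B: Lengths of different bond types are awkward to set side by side. What do the bond orders say?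

A: A word on definitions: bond orders are Wiberg bond orders in the IAO basis and charges are IAO charges, at B3LYP-D3(BJ)/def2-SVP. On that scale the calculation finds that the bond order of N6-C9 at the transition state, 0.28, is smaller than that of C5-O7, 0.53. The new bond shows a C9-O7 bond order of 0.58 at the transition state, and the bond within the departing fragment shows an N6-C5 bond order of 1.48.

B: How far along is each bond?

A: By the calculation, N6-C9 stands at 73% of its change in bond order, and C9-O7 stands at 52% of its change in bond order. For the third bond, C5-O7 stands at 53% of its change in bond order. As a mean, on average the three forming and breaking bonds stand at 59% of their change in bond order, and the calculation gives a synchronicity of 0.88 at the transition state.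

B: Does nitrogen take up charge as the acetyl group departs?

A: The calculation puts -0.02 e on N6 at the reactant end of the path and -0.24 e on N6 at the transition state.

B: Now the energy. What is the convention?

A: For the energies, what follows is electronic energy at ωB97M-V/def2-TZVP on geometries from B3LYP-D3(BJ)/def2-SVP in the gas phase wherever nothing else is named, with each barrier counted from the minimum at the reactant end of the path. The calculation gives a barrier of 61.6 kcal/mol in electronic energy above the minimum at the reactant end of the path at ωB97M-V/def2-TZVP//B3LYP-D3(BJ)/def2-SVP in the gas phase. Across the whole step it gives a reaction energy of 24.1 kcal/mol in electronic energy between the minima at the two ends of the path at ωB97M-V/def2-TZVP//B3LYP-D3(BJ)/def2-SVP in the gas phase.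

B: Go through the guesses one by one. The height?

A: On the height, the blind forecast of 38.0 kcal/mol for the barrier in electronic energy above the minimum at the reactant end of the path at ωB97M-V/def2-TZVP//B3LYP-D3(BJ)/def2-SVP in the gas phase came out 23.6 kcal/mol too low.

B: The place of the saddle point on the path?

A: On that point, the blind forecast that the transition state would be central holds: this is a central transition state.

B: The bond from nitrogen to the acetyl carbon?

A: There, the blind forecast of 1.75 Å for N6-C9 at the transition state came out 0.30 Å too short.

B: And the bond from the carboxyl carbon to its hydroxyl oxygen?

A: For that bond, the forecast of 1.85 Å for C5-O7 came out 0.18 Å too long.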